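Look at what the forecaster had on the desk. You get the same view: the structures, the bonds that change, the level and the medium, and no number of the calculation at all. Here is the reaction as drawn: `N1(C[C@@H]2[C@H](C1)[N:2](CCC2)C)C(c1cc(Br)ccc1)=O.C([CH2:6][Br:9])=C>>C=C[CH2:6][N@+:2]1(C)CCC[C@@H]2CN(C(=O)c3cccc(Br)c3)C[C@@H]21.[Br-:9]`. In kind, the step is a displacement of halide from an alkyl halide by a tertiary amine.

What can you read off the drawing? The left side holds two neutral molecules, and the right side holds a cation and a bromide anion. N2 is a ring nitrogen that carries a methyl group. C6 is the carbon next to the vinyl group, and it bears Br9. One bond forms, N2-C6, and one breaks, C6-Br9.

So what would a forecaster do with that? The forecaster reasoned that the two neutral molecules must separate charge entirely on their own. The forecaster thought that the allylic position of C6 and bromide as a leaving group would help. The forecaster judged N2 to be an electron-rich amine, and that should help too. Against this, the fused bicycle around N2 and its methyl group should make the approach to C6 costly. The forecaster argued that joining two molecules into one would add further cost in free energy. The forecaster expected a carbon-bromine bond stretched well past its normal length, and it expected a forming bond longer than a finished one. The forecaster then guessed at a value for the barrier and a length for each bond.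

Now to the calculation. The neural network potential OrbMol v2 yielded both energies and geometries. From here on, values are gas-phase free energy (low modes after Grimme, 1 atm and 298 K), counted from the separate molecules, save where noted. How high is the climb? It comes out as a barrier of 38.2 kcal/mol. The blind forecast of 26.0 kcal/mol for the barrier lies 12.2 kcal/mol under the calculated value. One starting conformer lies behind the barrier.

Next, what does the transition state look like? Bond orders (Wiberg) and charges come from GFN2-xTB. Take the three reacting atoms: the calculation finds an angle N2-C6-Br9 of 160° in the transition structure. And the two molecules? The substrate has given up charge at the transition state, and the allyl bromide has taken up charge at the saddle point. Now the two bonds in the same picture: the optimised structure has an N2-C6 bond order of 0.38 at the saddle point beside a C6-Br9 bond order of 0.41.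

What about the lengths? Take the breaking bond. In the reactant you find C6-Br9 at 1.96 Å at the path's reactant end, and the saddle point shows C6-Br9 measuring 2.62 Å in the transition structure. The guess of 2.50 Å for C6-Br9 is 0.12 Å shorter than the calculated value. Then the forming bond. The product has N2-C6 of length 1.53 Å at the end of the path, and the transition state has N2-C6 measuring 1.94 Å at the transition state. The forecast of 2.10 Å for N2-C6 is 0.16 Å longer than the calculated value. The potential was trained to match ωB97M-V in def2-TZVPD.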